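Let us start with what the drawing gives us: `CO[C@H:1]1[C:6](=O)[CH:4]=[C:3]1C1CC1>>CO/[CH:1]=[C:3](\C1CC1)[CH:4]=[C:6]=O`. The reactant has a four-membered ring with a ketone carbonyl and one ring double bond. C1 is the saturated ring carbon: it bears the methoxy group and one hydrogen, and it is bonded to the carbonyl carbon C6. C3, the other ring neighbour of C1, bears the cyclopropyl group and is double-bonded to C4. C4 carries one hydrogen and links back to C6. Reading across to the right-hand side, C6-C1 breaks, C3-C1 rises to a double bond, C6-C4 rises to a double bond, and C4-C3 drops to a single bond. What remains is an open chain with C6 at its end, doubly bonded to both C4 and its oxygen.

As drawn, from left to right, this step is an electrocyclic ring opening of a cyclobutenone to a vinylketene.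

How high should this climb be, working from the structures alone? The forecaster reasoned that the methoxy group should speed the opening as a strong pi donor on the breaking carbon, relative to an alkyl group. It expected the cyclopropyl group on C3 to help the transition state slightly. So the forecaster expected a barrier somewhat below that of a bare cyclobutenone. For the energy of the whole step, opening the four-membered ring should pay back energy, but turning a ketone carbonyl into a ketene should cost energy. The forecaster judged the conjugated product to be only a moderate compensation. It expected a small uphill reaction energy, with the methoxy conjugation keeping the climb from being greater.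

Before we quote anything, the level is ωB97M-V/def2-TZVP//B3LYP-D3(BJ)/def2-SVP in the gas phase and the energies are given in electronic energy, unless something else is named; a barrier is counted from the reactant at its lowest located minimum. The calculation finds a 24.6 kcal/mol barrier in electronic energy above the reactant at its lowest located minimum at ωB97M-V/def2-TZVP//B3LYP-D3(BJ)/def2-SVP in the gas phase for this opening. On the height of the saddle point, the blind forecast of 26.0 kcal/mol for the barrier in electronic energy above the reactant at its lowest located minimum at ωB97M-V/def2-TZVP//B3LYP-D3(BJ)/def2-SVP in the gas phase came out 1.4 kcal/mol too high, which counts as a hit.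

Where do we start the count? Counting along the path itself gives a 24.7 kcal/mol barrier in electronic energy above the minimum at the reactant end of the path at ωB97M-V/def2-TZVP//B3LYP-D3(BJ)/def2-SVP in the gas phase.

Now we keep the geometries and swap the method. On the geometries optimised at B3LYP-D3(BJ)/def2-SVP, the saddle point's and those of the minima on both sides, the barrier in electronic energy above the reactant at its lowest located minimum in the gas phase comes to 20.9 kcal/mol at B3LYP-D3(BJ)/def2-SVP, 21.6 kcal/mol at B3LYP-D3(BJ)/6-31G(d), 25.3 kcal/mol at M06-2X/6-31G(d) and 24.6 kcal/mol at ωB97M-V/def2-TZVP. Each of the two single-point methods on the smaller basis sets can be set against the geometry's own level. The first comparison keeps the functional: set against B3LYP-D3(BJ)/def2-SVP, B3LYP-D3(BJ)/6-31G(d)//B3LYP-D3(BJ)/def2-SVP moves the barrier, counted from the reactant at its lowest located minimum, by 0.8 kcal/mol, which counts as about the same, both in electronic energy in the gas phase. The second changes it: set against B3LYP-D3(BJ)/def2-SVP, M06-2X/6-31G(d)//B3LYP-D3(BJ)/def2-SVP raises the barrier, counted from the reactant at its lowest located minimum, by 4.4 kcal/mol, both in electronic energy in the gas phase.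

Last on the board are the continuum solvent models, two for each solvent. We take the first solvent with both models: going from the gas phase to a conductor-like polarizable continuum model of acetonitrile at B3LYP-D3(BJ)/def2-SVP, in electronic energy, raises the barrier, counted from the reactant at its lowest located minimum, by 1.1 kcal/mol, while going from the gas phase to the SMD (solvation model based on density) continuum model of acetonitrile at B3LYP-D3(BJ)/def2-SVP, in electronic energy, raises the barrier, counted from the reactant at its lowest located minimum, by 1.5 kcal/mol. The second solvent comes next: going from the gas phase to a conductor-like polarizable continuum model of toluene at B3LYP-D3(BJ)/def2-SVP, in electronic energy, moves the barrier, counted from the reactant at its lowest located minimum, by 0.6 kcal/mol, which counts as about the same, while going from the gas phase to the SMD (solvation model based on density) continuum model of toluene at B3LYP-D3(BJ)/def2-SVP, in electronic energy, raises the barrier, counted from the reactant at its lowest located minimum, by 1.1 kcal/mol.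

Where does the step lead? The step has a reaction energy of 0.9 kcal/mol in electronic energy between the minima at the two ends of the path at ωB97M-V/def2-TZVP//B3LYP-D3(BJ)/def2-SVP in the gas phase. The ring opening gives a reaction energy of -1.9 kcal/mol in electronic energy between the minima at the two ends of the path at B3LYP-D3(BJ)/def2-SVP in the gas phase. The opening shows a reaction energy of 1.0 kcal/mol in electronic energy between the separate, relaxed molecules of the two sides at ωB97M-V/def2-TZVP//B3LYP-D3(BJ)/def2-SVP in the gas phase. The blind forecast of 3.0 kcal/mol for the reaction energy in electronic energy between the separate, relaxed molecules of the two sides at ωB97M-V/def2-TZVP//B3LYP-D3(BJ)/def2-SVP in the gas phase came out 2.0 kcal/mol too high, which counts as a hit.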